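`Fc1c(F)c(F)c([C:3]#[N+:4][N-:2][C:6]2=[C:10]([CH3:8])CCC2)c(F)c1F`

Two bonds to one hydrogen have to change: H8-C8 breaks and H8-C3 forms in `Fc1c(F)c(F)c([C:3]#[N+:4][N-:2][C:6]2=[C:10]([CH3:8])CCC2)c(F)c1F>>Fc1c(F)c(F)c(/[CH:3]=[N:4]/[N:2]=[C:6]2/CCC[C:10]2=[CH2:8])c(F)c1F`. As drawn, from left to right, this step is a [1,6] shift of hydrogen from a methyl group, cis to the dipole on the far carbon of the vinyl group, to the nitrile carbon of an N-vinyl nitrile imine, giving an azine. This shift is one of two rival steps of this nitrile imine, and this calculation does not show it to beat the other, ring closure to a 4H-pyrazole.

What has to be known about the atoms around that hydrogen? The reactant holds a five-membered carbon ring. C8 is the methyl carbon on C10, and C10 is joined by a double bond to C6. C6 carries N2, N2 carries N4, and N4 is drawn triple to C3, which bears the pentafluorophenyl ring. On the right-hand side, C8-C10 rises to a double bond, C6-N2 rises to a double bond, C10-C6 drops to a single bond, and N4-C3 is drawn double.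

How high is the saddle point of this shift? And what does that height mean: which kind of energy is meant, and from which starting point is it counted? This one saddle point carries several barriers, each correct for its own definition. The convention has to come first: unless the sentence names something else, read every energy as electronic energy at ωB97M-V/def2-TZVP on geometries from B3LYP-D3(BJ)/def2-SVP in the gas phase and every barrier as measured from the reactant at its lowest located minimum. The reference number, then, is a 27.8 kcal/mol barrier above the reactant at its lowest located minimum, in electronic energy at ωB97M-V/def2-TZVP//B3LYP-D3(BJ)/def2-SVP in the gas phase.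

What happens once zero-point energy enters? The count becomes a 24.9 kcal/mol barrier above the reactant at its lowest located minimum, in electronic energy with zero-point energy at ωB97M-V/def2-TZVP//B3LYP-D3(BJ)/def2-SVP in the gas phase. What does enthalpy give? The calculation arrives at a 24.1 kcal/mol barrier above the reactant at its lowest located minimum, in enthalpy at ωB97M-V/def2-TZVP//B3LYP-D3(BJ)/def2-SVP in the gas phase. Free energy is the next kind to examine. In its harmonic form it yields a 26.5 kcal/mol barrier above the reactant at its lowest located minimum, in free energy (harmonic, 1 atm) at ωB97M-V/def2-TZVP//B3LYP-D3(BJ)/def2-SVP in the gas phase. Does the handling of low modes matter to that figure? The alternative treatment brings a 26.0 kcal/mol barrier above the reactant at its lowest located minimum, in free energy (low modes after Grimme, 1 atm) at ωB97M-V/def2-TZVP//B3LYP-D3(BJ)/def2-SVP in the gas phase.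

The next choice is the standard state. A standard state fixes the concentration of each dissolved species to which a free energy refers. With the molar choice, the harmonic form yields a 26.5 kcal/mol barrier above the reactant at its lowest located minimum, in free energy (harmonic, 1 M) at ωB97M-V/def2-TZVP//B3LYP-D3(BJ)/def2-SVP in the gas phase. The low-mode form yields a 26.0 kcal/mol barrier above the reactant at its lowest located minimum, in free energy (low modes after Grimme, 1 M) at ωB97M-V/def2-TZVP//B3LYP-D3(BJ)/def2-SVP in the gas phase.

From where is the count made? One molecule rearranges here, so no separated partners enter. Every barrier so far starts from the reactant at its lowest located minimum. The minimum at the reactant end of the path is a starting point of its own, and from it the calculation finds a 22.3 kcal/mol barrier above the minimum at the reactant end of the path, in electronic energy at ωB97M-V/def2-TZVP//B3LYP-D3(BJ)/def2-SVP in the gas phase.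

Where does the step lead? The step has a reaction energy that comes to -23.1 kcal/mol between the minima at the two ends of the path, in electronic energy at B3LYP-D3(BJ)/def2-SVP in the gas phase. It also has a reaction energy that comes to -31.8 kcal/mol between the minima at the two ends of the path, in electronic energy at ωB97M-V/def2-TZVP//B3LYP-D3(BJ)/def2-SVP in the gas phase.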